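`CC(=O)c1ccc[nH:7][c:6]1=[O:3].[OH2:2]`

Start with the ring. It has six atoms, and N7 and C6 are neighbours in it. N7 carries the hydrogen H7, C6 carries O3 as a carbonyl oxygen, and the ring carbon on the other side of C6 carries an acetyl group. The second molecule is plain water, with O2 holding H2. As drawn, the reaction is `CC(=O)c1ccc[nH:7][c:6]1=[O:3].[OH2:2]>>CC(=O)c1ccc[n:7][c:6]1[OH:3].[OH2:2]`.

The step drawn here, read from left to right, is a tautomerisation by a 1,3-proton shift over one relay molecule.

Reading the two sides against each other, H7-O2 and O3-H2 form, while H7-N7 and O2-H2 break. C6-O3 drops to a single bond. On the right, N7 holds no hydrogen, O3 holds the former H2, and the water has swapped H2 for H7.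

Anyone planning around this step wants one figure for its barrier. How high is it? And how far does the quoted height move when the kind of energy, the level or the medium is swapped?

The level here is ωB97M-V/def2-TZVP//B3LYP-D3(BJ)/ma-def2-SVP (with p functions on hydrogen) in a conductor-like polarizable continuum model of water and the kind of energy electronic energy, save where another is named; a barrier is measured from the separated molecules; the geometries were optimised in that medium too. The saddle point has an 11.6 kcal/mol barrier in electronic energy above the separated molecules at ωB97M-V/def2-TZVP//B3LYP-D3(BJ)/ma-def2-SVP (with p functions on hydrogen) in a conductor-like polarizable continuum model of water.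

Now take that same saddle point through the other kinds of energy. Zero-point energy brings a 9.0 kcal/mol barrier in electronic energy with zero-point energy above the separated molecules at ωB97M-V/def2-TZVP//B3LYP-D3(BJ)/ma-def2-SVP (with p functions on hydrogen) in a conductor-like polarizable continuum model of water. Enthalpy brings a 7.7 kcal/mol barrier in enthalpy above the separated molecules at ωB97M-V/def2-TZVP//B3LYP-D3(BJ)/ma-def2-SVP (with p functions on hydrogen) in a conductor-like polarizable continuum model of water. Free energy brings an 18.9 kcal/mol barrier in free energy (harmonic, 1 atm) above the separated molecules at ωB97M-V/def2-TZVP//B3LYP-D3(BJ)/ma-def2-SVP (with p functions on hydrogen) in a conductor-like polarizable continuum model of water.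

The step from electronic to free energy can also be read at the level of the geometries. At B3LYP-D3(BJ)/ma-def2-SVP (with p functions on hydrogen) in a conductor-like polarizable continuum model of water, free energy (harmonic, 1 atm) in place of electronic energy raises the barrier, counted from the separated molecules, by 7.3 kcal/mol.

A separate treatment of the low modes gives an 18.9 kcal/mol barrier in free energy (low modes after Grimme, 1 atm) above the separated molecules at ωB97M-V/def2-TZVP//B3LYP-D3(BJ)/ma-def2-SVP (with p functions on hydrogen) in a conductor-like polarizable continuum model of water. The standard state is the reference concentration or pressure assigned to each dissolved species when its free energy is quoted. Switching that standard state gives a 17.0 kcal/mol barrier in free energy (harmonic, 1 M) above the separated molecules at ωB97M-V/def2-TZVP//B3LYP-D3(BJ)/ma-def2-SVP (with p functions on hydrogen) in a conductor-like polarizable continuum model of water. Making both changes gives a 17.1 kcal/mol barrier in free energy (low modes after Grimme, 1 M) above the separated molecules at ωB97M-V/def2-TZVP//B3LYP-D3(BJ)/ma-def2-SVP (with p functions on hydrogen) in a conductor-like polarizable continuum model of water.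

Next the method for the energy changes, and the structures stay put. On the geometries optimised at B3LYP-D3(BJ)/ma-def2-SVP (with p functions on hydrogen), the saddle point's and those of the minima on both sides, the barrier in electronic energy above the separated molecules in a conductor-like polarizable continuum model of water comes to 10.4 kcal/mol at B3LYP-D3(BJ)/ma-def2-SVP (with p functions on hydrogen), 11.0 kcal/mol at B3LYP-D3(BJ)/def2-TZVP, 8.7 kcal/mol at PBE0-D3(BJ)/def2-TZVP and 11.6 kcal/mol at ωB97M-V/def2-TZVP.

Then comes the medium, traced from the gas phase. The barrier, counted from the separated molecules, rises by 8.6 kcal/mol on the way from the gas phase into a conductor-like polarizable continuum model of dichloromethane, at B3LYP-D3(BJ)/ma-def2-SVP (with p functions on hydrogen), both on the geometries optimised in a conductor-like polarizable continuum model of water, in electronic energy. For the second medium, the barrier, counted from the separated molecules, rises by 9.6 kcal/mol on the way from the gas phase into a conductor-like polarizable continuum model of acetonitrile, at B3LYP-D3(BJ)/ma-def2-SVP (with p functions on hydrogen), both on the geometries optimised in a conductor-like polarizable continuum model of water, in electronic energy. For the third, the barrier, counted from the separated molecules, rises by 9.8 kcal/mol on the way from the gas phase into a conductor-like polarizable continuum model of water, at B3LYP-D3(BJ)/ma-def2-SVP (with p functions on hydrogen), both on the geometries optimised in a conductor-like polarizable continuum model of water, in electronic energy.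

Where does the step lead? The path has a reaction energy of 6.5 kcal/mol in electronic energy between the minima at the two ends of the path at B3LYP-D3(BJ)/ma-def2-SVP (with p functions on hydrogen) in a conductor-like polarizable continuum model of water. The path also has a reaction energy of 4.8 kcal/mol in electronic energy between the minima at the two ends of the path at ωB97M-V/def2-TZVP//B3LYP-D3(BJ)/ma-def2-SVP (with p functions on hydrogen) in a conductor-like polarizable continuum model of water.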